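`CC1C[O:1][CH2:7]1`

Question: which bonds have to be made and broken, among H7a-H7b, C7-H7a, C7-H7b and O1-C7, in `CC1C[O:1][CH2:7]1>>C[C@H]1C[O+:1]=[C-:7]1.[H][H]`, and how high is the barrier of this step? In this step, as in every member of its class, a hydrogen-hydrogen bond forms, two carbon-hydrogen bonds break and a carbon-oxygen single bond becomes a double bond; the members are steps that start from one molecule, all from two public data sets and recomputed here. Of a structure only the changing bonds, and which of them have an atom in common, decide on membership; 8 non-hydrogen atoms is the largest member's size. The reactant is an oxetane: a saturated four-membered ring of one oxygen and three carbons, with a methyl group on the one ring carbon that has no bond to oxygen. The reacting carbon is C7, a ring methylene carbon bonded to O1, to the methyl-bearing carbon, and to H7a and H7b. O1 is the ring oxygen, bonded to C7 and to the other ring methylene carbon. C7-H7a breaks and C7-H7b breaks, both at the same carbon, and H7a-H7b forms. In the reactant each of these hydrogens is bonded to C7 alone; in the dihydrogen that is the second product, each is bonded to the other alone. O1-C7 rises to a double bond. At the saddle point H7a, H7b and C7 form a three-membered ring, and O1 lies outside that ring. In the organic product C7 bears no hydrogen and a formal negative charge, with its double bond to O1 and a single bond to the methyl-bearing carbon, while O1 bears a formal positive charge. B3LYP-D3(BJ)/def2-SVP for energies, geometries and harmonic frequencies alike, an ideal gas at 298.15 K and 1 atm; in this class one molecule passes through the saddle point, and barriers count from the minimum at the reactant end of the path. To reach a free energy of activation the electronic barrier is corrected for zero-point energy, for thermal enthalpy and, through minus the temperature times its change, for entropy. In electronic energy the barrier is 87.2 kcal/mol, in free energy 81.1 kcal/mol: this step's correction comes to -6.1 kcal/mol. Counted over 64 of the class's steps, the correction has a median of -6.5 kcal/mol; the middle four fifths reach from -7.2 kcal/mol to -6.1 kcal/mol; the step told here lies at the upper end of that range. Taking 6.5 kcal/mol off the electronic barrier of each of these steps gave the one in free energy to within 0.7 kcal/mol in at least four cases in five: the margin to keep. The rule's answer for this step is 80.7 kcal/mol, the calculated barrier 81.1 kcal/mol; they part by 0.4 kcal/mol: inside the margin.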